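In `CC(C)C[C:7]#[CH:2].C[S:4][OH:9]>>CC(C)C/[CH:7]=[CH:2]/[S@@:4](C)=[O:9]` the bonds to be made are C7-H9 and C2-S4, and the bond to be broken is O9-H9. C7-C2 is drawn triple on the left and double on the right, and S4-O9 goes from single to double. Atom H9 passes from O9 to C7, while C2, the terminal carbon of the alkyne, takes up S4, which keeps O9. The step drawn here, read from left to right, is a syn addition of a sulfenic acid to an alkyne over five centres, giving the vinyl sulfoxide.

How high is the barrier of this one saddle point, and what number does it take when the kind of energy is changed? How far does that number move when the same geometries go to another level? Where does the step end?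

The figures that follow use the setting, unless another is named: electronic energy, ωB97M-V/def2-TZVP//B3LYP-D3(BJ)/def2-SVP, the gas phase, with a barrier measured from the separated molecules. On that footing, the calculation arrives at a barrier of 16.2 kcal/mol above the separated molecules, in electronic energy at ωB97M-V/def2-TZVP//B3LYP-D3(BJ)/def2-SVP in the gas phase. The next kind on the ladder places the saddle point at a barrier of 14.8 kcal/mol above the separated molecules, in electronic energy with zero-point energy at ωB97M-V/def2-TZVP//B3LYP-D3(BJ)/def2-SVP in the gas phase. Beyond it comes a barrier of 14.2 kcal/mol above the separated molecules, in enthalpy at ωB97M-V/def2-TZVP//B3LYP-D3(BJ)/def2-SVP in the gas phase.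

The free energy of activation is the Gibbs energy of the saddle point minus that of the reactants, both taken in the same standard state at the same temperature. One value is a barrier of 26.7 kcal/mol above the separated molecules, in free energy (harmonic, 1 atm) at ωB97M-V/def2-TZVP//B3LYP-D3(BJ)/def2-SVP in the gas phase, and its partner is a barrier of 24.8 kcal/mol above the separated molecules, in free energy (harmonic, 1 M) at ωB97M-V/def2-TZVP//B3LYP-D3(BJ)/def2-SVP in the gas phase. The calculation also yields a barrier of 27.5 kcal/mol above the separated molecules, in free energy (low modes after Grimme, 1 atm) at ωB97M-V/def2-TZVP//B3LYP-D3(BJ)/def2-SVP in the gas phase, and beside it stands a barrier of 25.6 kcal/mol above the separated molecules, in free energy (low modes after Grimme, 1 M) at ωB97M-V/def2-TZVP//B3LYP-D3(BJ)/def2-SVP in the gas phase. The geometry's own level offers the same comparison as a shift: at B3LYP-D3(BJ)/def2-SVP in the gas phase, free energy (low modes after Grimme, 1 M) in place of electronic energy raises the barrier, counted from the separated molecules, by 9.4 kcal/mol.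

Now to the method itself: keeping the structures of the saddle point and of the minima on both sides as B3LYP-D3(BJ)/def2-SVP gave them, the barrier in electronic energy above the separated molecules in the gas phase is 10.6 kcal/mol at B3LYP-D3(BJ)/def2-SVP, 10.9 kcal/mol at B3LYP-D3(BJ)/6-31G(d), 16.8 kcal/mol at M06-2X/def2-TZVP and 16.2 kcal/mol at ωB97M-V/def2-TZVP. Set as a shift, in electronic energy in the gas phase, the change from B3LYP-D3(BJ)/def2-SVP to M06-2X/def2-TZVP//B3LYP-D3(BJ)/def2-SVP raises the barrier, counted from the separated molecules, by 6.2 kcal/mol. In the same way, in electronic energy in the gas phase, the change from B3LYP-D3(BJ)/def2-SVP to B3LYP-D3(BJ)/6-31G(d)//B3LYP-D3(BJ)/def2-SVP moves the barrier, counted from the separated molecules, by 0.3 kcal/mol: the two values count as about the same.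

The path ends at the vinyl sulfoxide `CC(C)C/C=C/[S@@](C)=O`. The step shows a reaction energy that comes to -22.8 kcal/mol between the minima at the two ends of the path, in electronic energy at ωB97M-V/def2-TZVP//B3LYP-D3(BJ)/def2-SVP in the gas phase. The path also shows a reaction energy that comes to -15.2 kcal/mol between the minima at the two ends of the path, in electronic energy at B3LYP-D3(BJ)/def2-SVP in the gas phase.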